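`CC[S@@:8](=O)[O:5][CH2:3][C:1]#[C:2]C#N`

C2-S8 has to form and C3-O5 has to break in this step: `CC[S@@:8](=O)[O:5][CH2:3][C:1]#[C:2]C#N>>CC[S@@:8](=O)(=[O:5])[C:2](C#N)=[C:1]=[CH2:3]`. The step drawn here, read from left to right, is a [2,3] rearrangement of a propargyl sulfinate to an allenyl sulfone. The reactant is the propargyl sulfinate. S8 carries an ethyl group and a doubly bonded oxygen, and its single bond to O5 links it to the methylene carbon C3. C3 is bonded to C1, and C1 is triply bonded to C2, the alkyne carbon that carries the cyano group. The new sulfur-carbon bond stands at that cyano-bearing carbon, and O5 ends up bonded to S8 alone. O5-S8 rises to a double bond, C1-C3 rises to a double bond, and C2-C1 drops to a double bond. In the product, the allenyl sulfone, S8 carries two doubly bonded oxygens, one of them O5, and C2, C1 and C3 make up the allene, with C3 as its terminal methylene. At the saddle point the reacting atoms form a ring of five atoms: S8, O5, C3, C1 and C2. Every structure stays as optimised in the gas phase; a solvent model changes the energy alone; barriers are heights above the reactant at its lowest located minimum; every barrier here is an electronic energy at B3LYP-D3(BJ)/def2-SVP. From the gas phase to a conductor-like polarizable continuum model of acetonitrile this step's barrier goes from 35.2 kcal/mol to 31.5 kcal/mol, and the shift is -3.7 kcal/mol. Among the steps counted for the class, 79 in all, the median of the shifts is -1.9 kcal/mol, and -3.1 kcal/mol to -1.3 kcal/mol is the span of eight in ten; this step, itself counted, lies below that span. As for a further step of this class, take 1.9 kcal/mol off its barrier in the gas phase to estimate the one in the conductor-like model of acetonitrile; the margin on that is 1.2 kcal/mol, the span's greatest distance from the median; the margin speaks of the shift alone and leaves open whether the continuum model is right; at 1.2 kcal/mol the margin is over half of the median's 1.9 kcal/mol: the rule says which way the barrier shifts rather than how far. Carried out on this step, the rule gives 35.2 kcal/mol less 1.9 kcal/mol, that is 33.3 kcal/mol; computed in the conductor-like model of acetonitrile, the barrier is 31.5 kcal/mol, and that leaves 1.8 kcal/mol, outside the margin; with nothing taken off the gap would be 3.7 kcal/mol. Oxidised sulfur needs a larger basis than def2-SVP. With the geometries unchanged, a better level, ωB97M-V/def2-TZVP, gives this step a gas-phase barrier of 28.0 kcal/mol.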